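Which bonds have to be made and broken in `O=[S@@:3](c1cccc(Cl)c1)[O:9][CH2:1][C:7]#[CH:2]>>O=[S@:3](c1cccc(Cl)c1)([CH:2]=[C:7]=[CH2:1])=[O:9]`? C2-S3 forms and C1-O9 breaks. The step drawn here, read from left to right, is a [2,3] rearrangement of a propargyl sulfinate to an allenyl sulfone.

What do you have on the left? S3 carries a doubly bonded oxygen, a chlorophenyl ring with its chlorine meta to sulfur, and O9. From O9 the chain runs through the methylene carbon C1 to the alkyne carbons C7 and C2, and C2 is the terminal one, with one hydrogen. And on the right? S3 is bonded directly to C2, and O9 is its second doubly bonded oxygen. O9-S3 rises to a double bond. C7-C1 rises to a double bond. What becomes of C2-C7? You see it drawn triple on the left and double on the right, and C7 stands in an allene between C2 and the methylene C1. Where is the new bond made? At the terminal alkyne carbon, two atoms along the chain from C1, the carbon that gives up O9. At the saddle point the reacting atoms S3, O9, C1, C7 and C2 form a ring of five.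

The barriers told here are electronic energies, all at B3LYP-D3(BJ)/def2-SVP; each barrier stands above the reactant at its lowest located minimum; no structure was relaxed in a solvent model: each such model acts on the gas-phase geometries as they are. This step has a barrier of 32.6 kcal/mol in the gas phase and one of 30.8 kcal/mol in a conductor-like polarizable continuum model of acetonitrile: a change of -1.8 kcal/mol. Taking the 79 counted steps of the class together, a median shift of -1.9 kcal/mol is found, and a span of -3.1 kcal/mol to -1.3 kcal/mol for eight of ten; this step is one of the counted; it lies within that span. Where a further step of this class comes in, the barrier in the conductor-like model of acetonitrile is estimated as the one in the gas phase less 1.9 kcal/mol, plus or minus 1.2 kcal/mol, the farthest that the span runs from its median; the margin tells how well the one medium's barrier can stand in for the other's, nothing on the continuum model's accuracy; with 1.2 kcal/mol of margin on 1.9 kcal/mol, eight cases of ten share the sign of the shift, while its size runs from -3.1 kcal/mol to -1.3 kcal/mol. On the present step 32.6 kcal/mol less 1.9 kcal/mol comes out at 30.7 kcal/mol; in the conductor-like model of acetonitrile the calculation finds 30.8 kcal/mol, so that 0.1 kcal/mol lies between the two, inside the margin; had nothing been taken off, 1.8 kcal/mol would lie between the two.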